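Look at what is drawn: the cyanomethyl member, `C/[N:6]=[C:1](C)/[CH:4]=[C:7](/C)[O:3][C:2](=O)CC#N`, and the 3-furyl member, `C/[N:6]=[C:1](C)/[CH:4]=[C:7](/C)[O:3][C:2](=O)c1ccoc1`. Both share one chain. N6 carries a methyl group and is doubly bonded to C1, and C1 carries a methyl group and is joined to C4. C4 is doubly bonded to C7, which carries a methyl group and O3. O3 is bonded to the carbonyl carbon C2.

Which bonds must change? N6-C2 forms and O3-C2 breaks, so the acyl group moves from O3 to N6. In the same step C1-C4 rises to a double bond, C7-O3 rises to a double bond, N6-C1 drops to a single bond and C4-C7 drops to a single bond. The two members differ in one group, and it stands on C2 itself, the atom shared by the forming and the breaking bond.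

What would you expect from these structures alone? The forecaster reasoned that the 3-furyl ring would donate into the carbonyl and leave less positive character on C2. The forecaster argued that this conjugation would be partly sacrificed at the transition state. The forecaster thought that the cyano group would withdraw electron density and leave C2 more receptive to the lone pair on N6. The forecaster concluded that the cyanomethyl member should have the lower barrier and guessed a size for the gap.

Barriers are counted from the reactant at its lowest located minimum; unless something else is named they are given in electronic energy, in the gas phase, at ωB97M-V/def2-TZVP//B3LYP-D3(BJ)/def2-SVP. The blind forecast that the cyanomethyl member would have the lower barrier holds: the barrier in electronic energy above the reactant at its lowest located minimum at ωB97M-V/def2-TZVP//B3LYP-D3(BJ)/def2-SVP in the gas phase for the cyanomethyl member, 3.7 kcal/mol, is lower than that for the 3-furyl member, 8.1 kcal/mol. On the size of the gap, the blind forecast of 3.0 kcal/mol for the gap by which the cyanomethyl member would lie below the other, both barriers taken in electronic energy above the reactant at its lowest located minimum at ωB97M-V/def2-TZVP//B3LYP-D3(BJ)/def2-SVP in the gas phase, came out 1.4 kcal/mol too small, which counts as a hit. In the calculation, the barrier in electronic energy above the reactant at its lowest located minimum at ωB97M-V/def2-TZVP//B3LYP-D3(BJ)/def2-SVP in the gas phase of the cyanomethyl member lies 4.4 kcal/mol below that of the 3-furyl member.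

Now go to the two transition states. The varied group stands on C2. Which bond do you ask about next? Take N6-C2, the bond that forms at that carbon. N6-C2 at the transition state of the cyanomethyl member, 1.94 Å, is longer than that bond at the transition state of the 3-furyl member, 1.84 Å. Then the bond that breaks at C2: what about O3-C2? O3-C2 at the transition state of the 3-furyl member, 1.52 Å, is longer than that bond at the transition state of the cyanomethyl member, 1.46 Å.

How far has each bond come along its change? By bond order is meant the Wiberg bond order in the IAO basis, at B3LYP-D3(BJ)/def2-SVP. The mean share of their change in bond order that the two forming and breaking bonds have made at the transition state of the 3-furyl member, 35%, is larger than that at the transition state of the cyanomethyl member, 28%. And where on the path does each saddle point stand? The transition state is early in both members. How evenly do the two bonds change in each member? The synchronicity at the transition state of the 3-furyl member, 0.78, and that at the transition state of the cyanomethyl member, 0.77, are about the same.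

The products as drawn have a ketone group at C7 and the acyl group on N6. Where do they lie relative to the reactants? The reaction energy in electronic energy between the separate, relaxed molecules of the two sides at ωB97M-V/def2-TZVP//B3LYP-D3(BJ)/def2-SVP in the gas phase for the 3-furyl member, -8.6 kcal/mol, is higher than that for the cyanomethyl member, -12.3 kcal/mol.

And the N6-C2 distance at the transition state: does it go with the barrier?

In this pair the lower barrier in electronic energy above the reactant at its lowest located minimum at ωB97M-V/def2-TZVP//B3LYP-D3(BJ)/def2-SVP in the gas phase goes with the longer N6-C2 distance at the transition state.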